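Partner A is `[CH2:3]=[NH+:4][C-:6](C)O`, which bears C3, N4 and C6, and partner B is `[CH3:2]O`, which bears C2 and H2. Which of them offers its filled level to the other? The calculation places the HOMO of partner A at -3.9 eV at B3LYP-D3(BJ)/def2-SVP and the LUMO of partner B at 1.4 eV at B3LYP-D3(BJ)/def2-SVP. In the opposite pairing stand the HOMO of partner B at -7.3 eV at B3LYP-D3(BJ)/def2-SVP and the LUMO of partner A at 0.4 eV at B3LYP-D3(BJ)/def2-SVP. Set against each other, the gap from the HOMO of partner B to the LUMO of partner A at B3LYP-D3(BJ)/def2-SVP, 7.6 eV, is larger than the gap from the HOMO of partner A to the LUMO of partner B at B3LYP-D3(BJ)/def2-SVP, 5.3 eV.

What has to happen to the bonds? As drawn, C6 carries a formal negative charge, a methyl group and a hydroxyl group, and N4 carries the formal positive charge and a double bond to the methylene carbon C3. The methyl carbon C2 of partner B gives away H2. C2-H2 breaks, C3-H2 forms, and C6-C2 forms. In the product N4 is a neutral amine nitrogen and C3 has become a methyl carbon.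

How does the hydrogen travel between its two carbons? In the computed path along the path C3-H2 and C2-H2 change together.

Where do the atoms stand at the saddle point? The optimised structure has lengths of 2.53 Å for C6-C2 and 1.39 Å for C3-H2 and 1.47 Å for C2-H2 at the transition state.

How far has each bond come there? For this, by bond order is meant the Wiberg bond order in the IAO basis, by charge the IAO charge, at B3LYP-D3(BJ)/def2-SVP. On that scale C3-H2 has covered 53% of the way to its product bond order at the transition state, and C2-H2 has covered 51% of the way to its product bond order. For the carbon-carbon bond, C6-C2 has covered 24% of the way to its product bond order.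

Which atoms move in the mode that crosses the saddle? The vibrational analysis yields a single imaginary frequency of 1395i cm-1. Within it, of the stretching of the three forming and breaking bonds in the imaginary mode, C2-H2 makes up 53%, and of the stretching of the three forming and breaking bonds in the imaginary mode, C6-C2 makes up 0%.

Does charge pass between the molecules on the way up? By the computed charges, partner A has given up 0.12 e of charge at the transition state.

How high is the climb? As a convention, what follows is electronic energy at ωB97M-V/def2-TZVP on geometries from B3LYP-D3(BJ)/def2-SVP in the gas phase wherever nothing else is named, with each barrier counted from the separated molecules. The step comes out with a barrier of 18.9 kcal/mol in electronic energy above the separated molecules at ωB97M-V/def2-TZVP//B3LYP-D3(BJ)/def2-SVP in the gas phase.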